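Which bonds have to be made and broken in `c1cc(/[CH:8]=[CH:9]/[CH2:2][SiH3:4])ccn1>>c1cc([C@@H:8]([SiH3:4])[CH:9]=[CH2:2])ccn1`, and how high is the barrier of this step?

The bond to be made is Si4-C8, and the bond to be broken is Si4-C2. As drawn, from left to right, this step is a 1,3-silyl shift of an allylsilane. Let us go through the reactant slowly, `c1cc(/[CH:8]=[CH:9]/[CH2:2][SiH3:4])ccn1`. It has a pyridine ring, six ring atoms of which one is nitrogen, and the side chain stands on the ring carbon opposite that nitrogen. That ring carbon is bonded to C8. C8 bears one hydrogen and is joined by a double bond to C9, and this double bond is drawn trans, with the ring on C8 and the methylene carbon C2 on C9. C9 bears one hydrogen. C2 bears two hydrogens and is bonded to C9 and to the silyl group, whose silicon, Si4, carries three hydrogens. The silicon therefore stands at one end of the three-carbon chain C2, C9, C8, and the carbon that has to receive it is C8, at the other end, the one that bears the ring. The reactant has no stereocentre. Two other bonds change in the same step: C2-C9 rises to a double bond and C9-C8 drops to a single bond. No bond of the pyridine ring changes, and the three hydrogens on Si4 stay there. The product, `c1cc([C@@H:8]([SiH3:4])[CH:9]=[CH2:2])ccn1`, has the new Si4-C8 bond and a terminal double bond between C2 and C9, and C8 now bears the silyl group, one hydrogen, the pyridine ring and C9, which makes it a stereocentre, drawn as a single enantiomer.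

Both barriers are electronic energies in the gas phase, counted from the reactant at its lowest located minimum, on geometries from B3LYP-D3(BJ)/def2-SVP. This step's barrier is 47.2 kcal/mol at B3LYP-D3(BJ)/def2-SVP and 45.9 kcal/mol at B3LYP-D3(BJ)/def2-TZVP: it moves by -1.3 kcal/mol. The class's own record, 138 steps computed alike: a median move of -1.3 kcal/mol, eight of ten from -1.6 kcal/mol to -0.9 kcal/mol: this step lies inside that span. The barrier at B3LYP-D3(BJ)/def2-SVP with the class's median added came within 0.4 kcal/mol of the barrier at B3LYP-D3(BJ)/def2-TZVP in eight of ten or more of these steps: allow for as much on a next step of the class. For this step too the sum came within the allowance: 45.9 kcal/mol, 0.0 kcal/mol from its barrier at B3LYP-D3(BJ)/def2-TZVP; with nothing added the two barriers lie 1.3 kcal/mol apart; this step is itself among the 138 steps counted.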